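On the left-hand partner, `CC[N+:4](=[CH2:3])[O-:9]`, the nitrogen N4 carries an ethyl group and a formal plus charge, the oxygen O9 bonded to it carries a formal minus charge, and C3, double-bonded to N4, is a plain methylene end with two hydrogens and no other group. On the other partner, `CC/[CH:6]=[N:7]/C`, the imine carbon C6 carries an ethyl group and one hydrogen, and the imine nitrogen N7 carries a methyl group. So both ends of the imine bear an alkyl group, and C3 bears none.

The step as drawn is `CC[N+:4](=[CH2:3])[O-:9].CC/[CH:6]=[N:7]/C>>CC[N:4]1[CH2:3][C@@H:6](CC)[N:7](C)[O:9]1`. As drawn, from left to right, this step is a 1,3-dipolar cycloaddition of a nitrone to an imine. This way round is one of two ways in which these two partners could add; calculation alone does not settle which way such partners take in an experiment.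

Reading the drawing, C3 joins C6 and O9 joins N7, so two bonds form: C3-C6 and O9-N7. C3-N4 drops to a single bond and C6-N7 drops to a single bond. The product, `CC[C@@H:6]1[CH2:3][N:4](CC)[O:9][N:7]1C`, holds a five-membered ring made of N4, C3, C6, N7 and O9, with O9 bonded to both N4 and N7. The ethyl group on N4, the methyl group on N7 and the ethyl group on C6 all stay in place as groups on that ring, and the formal charges of the nitrone are gone.

Now to the numbers of the path. Throughout, unless something else is named, an energy here is an electronic energy at B3LYP-D3(BJ)/def2-SVP in the gas phase and a barrier is counted from the complex of the two partners. Likewise, by bond order is meant the Wiberg bond order in the IAO basis, by charge the IAO charge.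

Look at the pairs C3 with C6 and O9 with N7: 3% into the stretch of the path in which the bonds change, the electronic energy at B3LYP-D3(BJ)/def2-SVP in the gas phase stands at 13.3 kcal/mol above the complex of the two partners; C3-C6 is 2.59 Å long (bond order 0.06), O9-N7 is 2.61 Å long (0.04).

Where does the transition state lie? 52% of the stretch of the path in which the bonds change lies before the transition state. How far have the two forming bonds come at that point? Early or late is judged here by the bond orders: on average the two forming bonds have come 46% of their way at the transition state (early under 40%, late over 60%), which makes it central; the place on the way, in per cent of the stretch, is a second measure. At the transition state the reacting atoms form a ring of five atoms, and the ethyl group on C6 points away from N4, the arrangement called exo. Along the path the bonds change in one stage.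

How high is the transition state? The calculation finds a barrier of 28.4 kcal/mol above the complex of the two partners, in electronic energy at B3LYP-D3(BJ)/def2-SVP in the gas phase. Alongside it stands a barrier of 31.8 kcal/mol above the complex of the two partners, in electronic energy at ωB97M-V/def2-TZVP//B3LYP-D3(BJ)/def2-SVP in the gas phase.

Back to the pairs C3 with C6 and O9 with N7: 97% into the stretch of the path in which the bonds change, the electronic energy at B3LYP-D3(BJ)/def2-SVP in the gas phase stands at 15.8 kcal/mol above the complex of the two partners; C3-C6 is 1.57 Å long (bond order 0.94), O9-N7 is 1.62 Å long (0.81).

From the point at 97% of that stretch the energy has 4.3 kcal/mol yet to fall to the minimum at the product end of the path. For the whole step the calculation gives a reaction energy that comes to 11.5 kcal/mol between the minima at the two ends of the path, in electronic energy at B3LYP-D3(BJ)/def2-SVP in the gas phase.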